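The two reactants are `[CH:2]#[N+:4][CH2-:7]` and `C/[CH:9]=[CH:1]/C(F)(F)F`. In the first, the positively charged N4 stands between C2, which carries one hydrogen, and C7, a methylene end with the negative formal charge. In the second, C9 bears a methyl group and C1 a trifluoromethyl group, on opposite sides of the double bond. In the product `C[C@H:9]1[CH:2]=[N:4][CH2:7][C@@H:1]1C(F)(F)F` the bonds C2-C9 and C7-C1 are new bonds. A five-membered ring results, and the two substituents stand on neighbouring saturated ring carbons.

What would one expect for the height of the climb? The forecaster reasoned that the carbanion end of the ylide would attack the alkene carbon next to the trifluoromethyl group. It reasoned that this pairing of ends should ease the addition, and that the methyl group would work only mildly against it. The forecaster assumed that the ylide, being high in energy, could distort readily toward the saddle point. For the reaction energy the forecaster argued that two pi bonds would be traded for two sigma bonds, and that the charge separation of the ylide would be lost, so that much energy should be released.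

Which convention applies to the numbers? Here what follows is electronic energy at ωB97M-V/def2-TZVP on geometries from B3LYP-D3(BJ)/def2-SVP in the gas phase wherever nothing else is named, with each barrier counted from the separated molecules.

How high is the saddle point above the free partners? The calculation finds a 4.5 kcal/mol barrier in electronic energy above the separated molecules at ωB97M-V/def2-TZVP//B3LYP-D3(BJ)/def2-SVP in the gas phase. The blind forecast of 10.0 kcal/mol for the barrier in electronic energy above the separated molecules at ωB97M-V/def2-TZVP//B3LYP-D3(BJ)/def2-SVP in the gas phase lies 5.5 kcal/mol over the calculated value.

Where does the ring product lie? The optimised structures yield a reaction energy of -77.8 kcal/mol in electronic energy between the separate, relaxed molecules of the two sides at ωB97M-V/def2-TZVP//B3LYP-D3(BJ)/def2-SVP in the gas phase. On this second quantity, the blind forecast of -55.0 kcal/mol for the reaction energy in electronic energy between the separate, relaxed molecules of the two sides at ωB97M-V/def2-TZVP//B3LYP-D3(BJ)/def2-SVP in the gas phase lies 22.8 kcal/mol over the calculated value.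

What changes when the count starts elsewhere? The two partners form a complex on their way to the saddle point, and from there the computed climb is a 9.1 kcal/mol barrier in electronic energy above the complex of the two partners at ωB97M-V/def2-TZVP//B3LYP-D3(BJ)/def2-SVP in the gas phase.

What do other levels make of the same geometries? Side by side, with the saddle point and the minima on both sides kept as optimised at B3LYP-D3(BJ)/def2-SVP, the barrier in electronic energy above the separated molecules in the gas phase comes to 1.8 kcal/mol at B3LYP-D3(BJ)/def2-SVP, 0.6 kcal/mol at B3LYP-D3(BJ)/6-31G(d), 4.2 kcal/mol at B3LYP-D3(BJ)/def2-TZVP, 0.8 kcal/mol at PBE0-D3(BJ)/def2-SVP and 4.5 kcal/mol at ωB97M-V/def2-TZVP.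

What does a surrounding medium do to the same saddle point? For the polar one, going from the gas phase to the SMD (solvation model based on density) continuum model of acetonitrile at B3LYP-D3(BJ)/def2-SVP, in electronic energy, raises the barrier, counted from the separated molecules, by 1.5 kcal/mol. In the other medium, going from the gas phase to the SMD (solvation model based on density) continuum model of toluene at B3LYP-D3(BJ)/def2-SVP, in electronic energy, moves the barrier, counted from the separated molecules, by 0.8 kcal/mol, which counts as about the same.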